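The question is how high the barrier of the step `C[c:4]1o[c:2](C)[cH:6][cH:3]1.COCC[CH:5]=[O:1]>>COCC[C@@H:5]1[C@:4]2(C)O[C@@:2](C)([CH:6]=[CH:3]2)[O:1]1` is, and how its value depends on the level of theory and the medium in which it is quoted.

In the five-membered ring of the furan, C2 and C4 each carry a methyl group and each is bonded to the ring oxygen, while C3 and C6 each carry a hydrogen. In the aldehyde, C5 is doubly bonded to O1 and bears a hydrogen and a two-carbon chain that ends in a methoxy group. Two bonds form, C4-C5 and C2-O1. C5-O1 drops to a single bond. C4-C3 and C6-C2 each drop to a single bond, and C3-C6 rises to a double bond. The transition state is exo, and in it the reacting atoms form a ring of six atoms.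

The step drawn here, read from left to right, is a hetero-Diels-Alder reaction of a diene with a heterodienophile.

The forecaster reasoned that the two methyl groups would lift the filled orbital of the ring and help the step. It thought the aldehyde a poor partner, with no activating group and an ether oxygen too remote to take part. The forecaster judged that giving up the stabilization of the ring and the carbonyl pi bond for two new sigma bonds was nearly a wash. The forecaster concluded that the poor partner should make the barrier the hard part of the step, and that the product should lie below the starting molecules.

Unless the sentence names something else, read every energy as electronic energy at ωB97M-V/def2-TZVP on geometries from B3LYP-D3(BJ)/def2-SVP in the gas phase and every barrier as measured from the separated molecules. The climb to the saddle point comes out in the calculation as a 23.8 kcal/mol barrier above the separated molecules, in electronic energy at ωB97M-V/def2-TZVP//B3LYP-D3(BJ)/def2-SVP in the gas phase. The blind forecast of 28.0 kcal/mol for the barrier in electronic energy above the separated molecules at ωB97M-V/def2-TZVP//B3LYP-D3(BJ)/def2-SVP in the gas phase came out 4.2 kcal/mol too high.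

The next question is the level of theory. Keeping the structures of the saddle point and of the minima on both sides as B3LYP-D3(BJ)/def2-SVP gave them, the barrier in electronic energy above the separated molecules in the gas phase is 22.6 kcal/mol at B3LYP-D3(BJ)/def2-SVP, 29.9 kcal/mol at B3LYP/6-31G(d), 25.0 kcal/mol at ωB97X-D/6-311+G(d,p), 26.9 kcal/mol at ωB97X-D/def2-TZVP and 23.8 kcal/mol at ωB97M-V/def2-TZVP. Taken one at a time, set against B3LYP-D3(BJ)/def2-SVP, B3LYP/6-31G(d)//B3LYP-D3(BJ)/def2-SVP raises the barrier, counted from the separated molecules, by 7.3 kcal/mol; both barriers are in electronic energy in the gas phase. In the same way, set against B3LYP-D3(BJ)/def2-SVP, ωB97X-D/6-311+G(d,p)//B3LYP-D3(BJ)/def2-SVP raises the barrier, counted from the separated molecules, by 2.4 kcal/mol; both barriers are in electronic energy in the gas phase. Likewise, set against B3LYP-D3(BJ)/def2-SVP, ωB97X-D/def2-TZVP//B3LYP-D3(BJ)/def2-SVP raises the barrier, counted from the separated molecules, by 4.3 kcal/mol; both barriers are in electronic energy in the gas phase.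

Last comes the medium. The barrier, counted from the separated molecules, moves by 0.0 kcal/mol on the way from the gas phase into a conductor-like polarizable continuum model of acetonitrile, at B3LYP-D3(BJ)/def2-SVP, in electronic energy: the two values count as about the same. Next, the barrier, counted from the separated molecules, moves by 0.8 kcal/mol on the way from the gas phase into the SMD (solvation model based on density) continuum model of acetonitrile, at B3LYP-D3(BJ)/def2-SVP, in electronic energy: the two values count as about the same. Turning to the second solvent, the barrier, counted from the separated molecules, moves by 0.0 kcal/mol on the way from the gas phase into a conductor-like polarizable continuum model of toluene, at B3LYP-D3(BJ)/def2-SVP, in electronic energy: the two values count as about the same. Finally, the barrier, counted from the separated molecules, rises by 1.1 kcal/mol on the way from the gas phase into the SMD (solvation model based on density) continuum model of toluene, at B3LYP-D3(BJ)/def2-SVP, in electronic energy.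

Where does the step lead? The calculation finds a reaction energy that comes to 4.6 kcal/mol between the minima at the two ends of the path, in electronic energy at ωB97M-V/def2-TZVP//B3LYP-D3(BJ)/def2-SVP in the gas phase. The same path shows a reaction energy that comes to 11.9 kcal/mol between the minima at the two ends of the path, in electronic energy at B3LYP-D3(BJ)/def2-SVP in the gas phase. The two sides give a reaction energy that comes to -2.0 kcal/mol between the separate, relaxed molecules of the two sides, in electronic energy at ωB97M-V/def2-TZVP//B3LYP-D3(BJ)/def2-SVP in the gas phase. The blind forecast of -6.0 kcal/mol for the reaction energy in electronic energy between the separate, relaxed molecules of the two sides at ωB97M-V/def2-TZVP//B3LYP-D3(BJ)/def2-SVP in the gas phase came out 4.0 kcal/mol too low.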